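The reacting atoms of `C[C:9](=[S:7])[O:6][c:5]1cccc(-c2c(F)c(F)c(F)c(F)c2F)c1` lie along a short chain that starts at a benzene ring. C5 is a carbon of that ring and carries O6. O6 links C5 to C9 through single bonds, and C9 carries a methyl group and a double bond to S7. S7 is a terminal atom, bonded to C9 alone, and no bond joins it to C5 in the reactant. The two ring carbons next to C5 each bear hydrogen. Meta to C5, the ring carries a phenyl group with fluorine on all five of its free positions. The step as drawn is `C[C:9](=[S:7])[O:6][c:5]1cccc(-c2c(F)c(F)c(F)c(F)c2F)c1>>C[C:9]([S:7][c:5]1cccc(-c2c(F)c(F)c(F)c(F)c2F)c1)=[O:6]`. As drawn, from left to right, this step is a 1,3 shift of an aryl group from oxygen to sulfur in O-aryl thiono compounds. Counted from C5, the atoms O6, C9 and S7 form a chain of three, and the new bond joins C5 to the end of that chain. C5-S7 forms and C5-O6 breaks, which gives the ring carbon sulfur as its neighbour in place of oxygen. Between these two changes stands C9: O6-C9 rises to a double bond, and C9-S7 drops to a single bond. New in the product `C[C:9](=[O:6])[S:7][c:5]1cccc(-c2c(F)c(F)c(F)c(F)c2F)c1` are a sulfur bridge from the ring to C9 and a carbonyl group, with O6 now a terminal oxygen on C9. Reactant and product are isomers. Barriers from the reactant at its lowest located minimum, in electronic energy, in the gas phase, on geometries optimised at B3LYP-D3(BJ)/def2-SVP. From B3LYP-D3(BJ)/def2-SVP to B3LYP-D3(BJ)/def2-TZVP this step's barrier goes from 41.5 kcal/mol to 39.4 kcal/mol: by -2.1 kcal/mol. The median move among 253 steps of its class computed alike is -2.3 kcal/mol; eight of ten moves range from -2.5 kcal/mol to -1.9 kcal/mol: this step lies inside that span. The class's median added to the barrier at B3LYP-D3(BJ)/def2-SVP estimates the barrier at B3LYP-D3(BJ)/def2-TZVP for a next step computed alike, 0.4 kcal/mol being the allowance: eight of ten or more of the steps counted came within the allowance. With nothing added this step's barriers at B3LYP-D3(BJ)/def2-SVP and at B3LYP-D3(BJ)/def2-TZVP lie 2.1 kcal/mol apart; with the median added the sum reads 39.2 kcal/mol and misses by 0.2 kcal/mol: within the allowance. This step is itself among the 253 steps counted.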